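`O=CC[N:2]1C[CH2:4]1`

Question: what does replacing the cyclopropyl group on N2 by a 2-oxoethyl group do to the shift of H4 from C4 to N2 in an aziridine?

The single change is the group on the ring nitrogen. One member is `O=CC[N:2]1C[CH2:4]1`, in which N2 carries a methylene group that is joined to an aldehyde. The other member is `C1CC1[N:2]1C[CH2:4]1`, in which N2 carries a cyclopropyl ring. Everything else is as before: a three-membered ring of one nitrogen and two carbon atoms. The varied group sits directly on an atom that receives a new bond, and one atom away from C4.

The step itself reads off the drawing, here for the 2-oxoethyl member: `O=CC[N:2]1C[CH2:4]1>>O=CC[NH+:2]1C[CH-:4]1`. C4-H4 breaks and N2-H4 forms. The product is drawn with a positive formal charge on N2 and a negative formal charge on C4, two ring neighbours.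

Three things are open. How high is the barrier in each member? What does the saddle point look like in each? Where does the step end in energy?

On conventions, barriers are counted from the minimum at the reactant end of the path; unless something else is named they are given in electronic energy, in the gas phase, at ωB97M-V/def2-TZVP//B3LYP-D3(BJ)/def2-SVP. For the barrier, the calculation finds that going from the cyclopropyl member to the 2-oxoethyl member raises the barrier in electronic energy above the minimum at the reactant end of the path at ωB97M-V/def2-TZVP//B3LYP-D3(BJ)/def2-SVP in the gas phase by 1.2 kcal/mol, from 67.6 kcal/mol to 68.8 kcal/mol.

Now the saddle points. The group stands on N2. The bond to ask about at the start is N2-H4, then C4-H4, then the charges on the three reacting atoms. For the charges, by bond order is meant the Wiberg bond order in the IAO basis, by charge the IAO charge, at B3LYP-D3(BJ)/def2-SVP. Set side by side, the two members are about the same in the N2-H4 distance, the C4-H4 distance, the charge on C4, the charge on H4 and the charge on N2, all at the transition state. As for the place of the saddle point on the path, the transition state is late in both members.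

Next comes the end of the step, where the drawn charges sit on N2 and C4. In the computed energies, the reaction energy in electronic energy between the minima at the two ends of the path at ωB97M-V/def2-TZVP//B3LYP-D3(BJ)/def2-SVP in the gas phase for the cyclopropyl member, 53.1 kcal/mol, and that for the 2-oxoethyl member, 53.8 kcal/mol, are about the same.

What remains is the barrier at the level of the geometries themselves. The cyclopropyl member has a 68.5 kcal/mol barrier in electronic energy above the minimum at the reactant end of the path at B3LYP-D3(BJ)/def2-SVP in the gas phase for the cyclopropyl member. The 2-oxoethyl member has a 69.6 kcal/mol barrier in electronic energy above the minimum at the reactant end of the path at B3LYP-D3(BJ)/def2-SVP in the gas phase for the 2-oxoethyl member.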